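`CC(C)O[C:3]([N:7](C)[CH2:9][CH:2]=[CH2:4])=[CH2:1]>>CC(C)O/[C:3](=[N:7]\C)[CH2:1][CH2:4][CH:2]=[CH2:9]`

`C[N:7]([CH2:9][CH:2]=[CH2:4])[C:3](c1ccccn1)=[CH2:1]>>C/[N:7]=[C:3](\c1ccccn1)[CH2:1][CH2:4][CH:2]=[CH2:9]`

Read from left to right, both reactions drawn here are of one class: each is a Claisen-type [3,3]-sigmatropic rearrangement of an allyl vinyl or allyl aryl ether, sulfide or amine.

The reacting frame is the same in both the isopropoxy member and the 2-pyridyl member. N7 carries a methyl group and an allyl arm, running C9, C2, C4, with a double bond between C2 and C4. N7 is also bonded to C3, and C3 has a double bond to the methylene end C1. Each starting molecule is a tertiary enamine with an allyl arm on its nitrogen.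

Reading the arrows, C1-C4 forms and N7-C9 breaks. In the same step, C3-N7 rises to a double bond, C1-C3 drops to a single bond, C9-C2 rises to a double bond and C2-C4 drops to a single bond. The atoms C1, C3, N7, C9, C2 and C4 make up the ring of six reacting atoms.

The one group that changes sits on C3. The isopropoxy member has an isopropyl group joined through oxygen there, and the 2-pyridyl member has a pyridine ring joined through the ring carbon next to the ring nitrogen. C3 neither gains nor loses a bonded partner; it stands next to C1, where the new bond forms, and next to N7, where a bond is lost.

Each product has a carbon-nitrogen double bond between C3 and N7, with the methyl group still on N7. C3 holds the changed group and a chain running C1, C4, C2, C9, which ends in a terminal alkene.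

No structure is optimised anew for either level: the geometries are those of B3LYP-D3(BJ)/def2-SVP; which barrier is the lower is said only for gaps over 1.0 kcal/mol; all barriers here are electronic energies in the gas phase; both members' barriers are counted from the reactant at its lowest located minimum.

The barriers at M06-2X/def2-TZVP are 36.5 kcal/mol for the isopropoxy member and 37.8 kcal/mol for the 2-pyridyl member, a gap of 1.3 kcal/mol with the isopropoxy member as the lower.

At ωB97M-V/def2-TZVP, the isopropoxy member has a barrier of 36.9 kcal/mol and the 2-pyridyl member one of 38.5 kcal/mol: the isopropoxy member has the lower barrier, by 1.6 kcal/mol.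

Between M06-2X/def2-TZVP and ωB97M-V/def2-TZVP the two barriers move by +0.4 kcal/mol (the isopropoxy member) and +0.7 kcal/mol (the 2-pyridyl member); the 2-pyridyl member's barrier less the isopropoxy member's makes a gap of +1.3 kcal/mol before the change and of +1.6 kcal/mol after, a move of 0.3 kcal/mol.

Across 1,459 counted pairs of 1,490 reactions in this class, the sizes of the moves have these medians: 1.2 kcal/mol for a barrier, 0.2 kcal/mol for a gap; for eight of ten gaps the move is 0.4 kcal/mol or less; where the gap is called at M06-2X/def2-TZVP, in 820 pairs, the order holds at ωB97M-V/def2-TZVP in 753, turns in none and is too close to call in 67; this pair is among those counted.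

Turning to a further pair of the class, take the gap at M06-2X/def2-TZVP as the estimate of the gap at ωB97M-V/def2-TZVP, usually to within 0.4 kcal/mol; the barriers themselves move at least twice as far: 1.2 kcal/mol in the median against 0.2 kcal/mol; the 0.4 kcal/mol comes from the spread of the gaps' moves and says nothing of the error of either level.

Worked on this pair: a move of 0.3 kcal/mol, within the allowance of 0.4 kcal/mol; the isopropoxy member has the lower barrier at M06-2X/def2-TZVP and at ωB97M-V/def2-TZVP alike: the order holds.

How often such an estimate holds was counted on some computed cases of the class; for further cases it may hold less often.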